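The ring in which the bonds change has six atoms, and the reaction as drawn names them: `C[C:5]1=[CH:8][CH:2]=[CH:6]C1.COC(=O)C[CH:1]=[O:7]>>COC(=O)C[C@@H:1]1[C@H:6]2C[C@:5](C)([CH:8]=[CH:2]2)[O:7]1`. The step drawn here, read from left to right, is a hetero-Diels-Alder reaction of a diene with a heterodienophile. Four of the six atoms, C5, C8, C2 and C6, belong to the five-membered ring of the diene, and C5 carries the methyl group. The other two, C1 and O7, are the aldehyde carbon and oxygen of the second molecule, which also carries an ester group. Two new bonds join the partners: C6-C1 forms and C5-O7 forms. C2-C8 rises to a double bond. C6-C2 drops to a single bond, C8-C5 drops to a single bond, and C1-O7 drops to a single bond. The transition state on this path is the endo one.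

What, then, is the barrier of this step? How high is it, in which kind of energy, and counted from where?

For a first number, here the level is ωB97M-V/def2-TZVP//B3LYP-D3(BJ)/def2-SVP in the gas phase, energies are told in electronic energy and a barrier is measured from the separated molecules, save where something else is named. The endo transition state comes out with a 14.3 kcal/mol barrier at ωB97M-V/def2-TZVP//B3LYP-D3(BJ)/def2-SVP in the gas phase, in electronic energy, above the separated molecules. That figure is the bare electronic energy, and the other kinds start from it. What becomes of the figure once the molecules vibrate? With zero-point energy in the count, the step has a 16.7 kcal/mol barrier at ωB97M-V/def2-TZVP//B3LYP-D3(BJ)/def2-SVP in the gas phase, in electronic energy with zero-point energy, above the separated molecules. The enthalpy of activation is the heat content of the transition state minus that of the starting molecules. For this step the figure is a 15.7 kcal/mol barrier at ωB97M-V/def2-TZVP//B3LYP-D3(BJ)/def2-SVP in the gas phase, in enthalpy, above the separated molecules.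

The harmonic treatment gives a 30.5 kcal/mol barrier at ωB97M-V/def2-TZVP//B3LYP-D3(BJ)/def2-SVP in the gas phase, in free energy (harmonic, 1 atm), above the separated molecules. With the low modes handled after Grimme, the same saddle point has a 30.9 kcal/mol barrier at ωB97M-V/def2-TZVP//B3LYP-D3(BJ)/def2-SVP in the gas phase, in free energy (low modes after Grimme, 1 atm), above the separated molecules. Two further figures come from a change of standard state. The harmonic treatment now gives a 28.6 kcal/mol barrier at ωB97M-V/def2-TZVP//B3LYP-D3(BJ)/def2-SVP in the gas phase, in free energy (harmonic, 1 M), above the separated molecules. With the low modes after Grimme, the step has a 29.1 kcal/mol barrier at ωB97M-V/def2-TZVP//B3LYP-D3(BJ)/def2-SVP in the gas phase, in free energy (low modes after Grimme, 1 M), above the separated molecules.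

Each of these counts starts from the separated molecules. The two partners also form a complex, and the minimum at the reactant end of the path is a starting point of its own. Counted from there, the step has a 21.3 kcal/mol barrier at ωB97M-V/def2-TZVP//B3LYP-D3(BJ)/def2-SVP in the gas phase, in electronic energy, above the complex of the two partners. In free energy, the count from the complex gives a 25.5 kcal/mol barrier at ωB97M-V/def2-TZVP//B3LYP-D3(BJ)/def2-SVP in the gas phase, in free energy (harmonic, 1 M), above the complex of the two partners. How far apart do the two zeros lie? Counted from the complex of the two partners the barrier in electronic energy at B3LYP-D3(BJ)/def2-SVP in the gas phase is 9.3 kcal/mol higher than counted from the separated molecules. The depth of the complex is no sharp number here: in a double-zeta basis close partners borrow each other's basis functions, and that lowers both the complex and the transition state by a few kcal/mol against the separated molecules.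

Where does the step lead? The step has a reaction energy of -8.7 kcal/mol at ωB97M-V/def2-TZVP//B3LYP-D3(BJ)/def2-SVP in the gas phase, in electronic energy, between the minima at the two ends of the path. The calculation also gives a reaction energy of -3.7 kcal/mol at B3LYP-D3(BJ)/def2-SVP in the gas phase, in electronic energy, between the minima at the two ends of the path.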